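Two bonds have to be made in `CC[C:1](C)=[N+:5]=[N-:6].C1CC1[C:4]#[CH:7]>>CC[C@:1]1(C)[N:5]=[N:6][CH:7]=[C:4]1C1CC1`: C1-C4 and N6-C7. The step drawn here, read from left to right, is a 1,3-dipolar cycloaddition of a diazo compound to an alkyne. Nothing on the drawing is cut outright; the old bonds change in order. C1-N5 drops to a single bond, and C4-C7 drops from a triple to a double bond. N5 and N6 are drawn with a double bond between them on both sides of the arrow.

The diazo compound is `CC[C:1](C)=[N+:5]=[N-:6]`. Its carbon, C1, carries a methyl group and an ethyl group and has no hydrogen. C1 is double-bonded to N5, which bears the formal plus charge, and N5 is double-bonded to the end nitrogen N6, which bears the formal minus charge. The alkyne is `[CH:7]#[C:4]C1CC1`, with its triple bond at the end of the chain. The inner alkyne carbon, C4, holds a cyclopropyl ring of three carbons, and the terminal alkyne carbon, C7, holds a hydrogen.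

The drawing pairs the ends in one particular way: the carbon end of the diazo unit, C1, goes to the cyclopropyl-bearing carbon C4, and the nitrogen end, N6, goes to the terminal carbon C7. The product is `CC[C@:1]1(C)[N:5]=[N:6][CH:7]=[C:4]1C1CC1`. Its new five-membered ring runs through C1, N5, N6, C7 and C4, and both formal charges are gone. C1 is now a ring carbon with four single bonds, to the methyl group, the ethyl group, N5 and C4, and it is drawn as a stereocentre. C4 keeps the cyclopropyl ring and C7 keeps its hydrogen.

Barriers from the separated molecules, in electronic energy, in the gas phase, on geometries optimised at B3LYP-D3(BJ)/def2-SVP. At B3LYP-D3(BJ)/def2-SVP this step's barrier is 10.8 kcal/mol, at B3LYP-D3(BJ)/def2-TZVP 13.1 kcal/mol: a move by +2.3 kcal/mol. Among the 226 steps of its class computed alike the median move is +2.8 kcal/mol; between +1.8 kcal/mol and +4.6 kcal/mol lie eight of ten: this step lies inside that span. Add the class's median to a barrier at B3LYP-D3(BJ)/def2-SVP: in eight of ten or more of these steps the sum lay within 1.8 kcal/mol of the barrier at B3LYP-D3(BJ)/def2-TZVP; on a next step of the class allow for as much. Tried on this step: 13.6 kcal/mol expected, 13.1 kcal/mol found at B3LYP-D3(BJ)/def2-TZVP: off by 0.5 kcal/mol, inside the allowance.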